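The forecaster had what a chemist has at the desk before anything is computed: the drawn structures, the bonds that change, the level and the medium, and not one number from the calculation. The step as drawn is `[c:2]1([Cl:8])cn(cn1)CCCNC(=O)[C@@]1(C)CC1(Br)Br.C[NH:9]C>>n1(CCCNC([C@]2(CC2(Br)Br)C)=O)cn[c:2]([NH+:9](C)C)c1.[Cl-:8]`. In kind, the step is an attack by a neutral amine at a heteroaryl carbon that bears chlorine.

The substrate is a neutral five-membered ring with two nitrogens. A three-carbon chain links that ring to an amide, and the amide sits on a cyclopropane carrying a methyl group and two bromines. On the ring, C2 bears the chlorine. C2-N9 forms and C2-Cl8 breaks. On the right, N9 keeps its hydrogen and carries a positive charge, and chloride stands beside it as an anion.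

The forecaster reasoned that two neutral partners would give separated charges here. It reasoned that in the gas phase only the attraction between those charges and a weak contact from the ammonium hydrogen to chloride would ease that separation. The forecaster judged the ring a poor target, with no strong acceptor on it. The ring nitrogen next to C2 was thought to offer some relief by taking up negative charge. The forecaster pictured one transition state, with the forming bond largely made and the breaking bond clearly stretched. It expected C2-N9 to be somewhat longer than in the finished product. It expected C2-Cl8 to stretch a good deal, with chloride taking on much of its charge near the ammonium hydrogen. The forecaster concluded that an unactivated ring and charge separation in the gas phase would push the barrier up.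

Now to the calculation. The neural network potential OrbMol v2 provided both geometries and energies. Barriers count from the separated molecules, as gas-phase electronic energy. For this step the climb comes out as a barrier that comes to 34.2 kcal/mol. The blind guess of 48.0 kcal/mol for the barrier proved 13.8 kcal/mol too high. The barrier is that of a single starting conformer.

Next, the bonds themselves. GFN2-xTB provided charges and Wiberg bond orders. The two changing bonds show a C2-N9 bond order of 0.53 at the saddle and a C2-Cl8 bond order of 0.73. Between the partners, the dimethylamine has given up electron density at the transition state, and the substrate has taken up electron density at the transition state.

The new bond to nitrogen appears with C2-N9 at 1.76 Å at the transition state, against C2-N9 at 1.45 Å at the product end. The blind guess of 1.70 Å for C2-N9 at the transition state was 0.06 Å too short. The bond to chlorine shows C2-Cl8 of length 1.72 Å at the start of the path, against C2-Cl8 at 1.93 Å in the transition structure. The forecast of 2.30 Å for C2-Cl8 came out 0.37 Å too long. The potential was fitted to ωB97M-V/def2-TZVPD. A shift fitted to DFT on like steps lowered the energy of the saddle point by three tenths of a kcal/mol. The drawing leaves out a hydrogen bond from a hydrogen on nitrogen of the dimethylamine to a carbonyl oxygen of the substrate, present at the saddle point.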